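`C[Si:3](C)(C)[CH2:1][C:9](C1CC1)=[O:2]`

Among the bonds to be made and broken, Si3-O2 forms and Si3-C1 breaks in this reaction: `C[Si:3](C)(C)[CH2:1][C:9](C1CC1)=[O:2]>>C[Si:3](C)(C)[O:2][C:9](C1CC1)=[CH2:1]`. As drawn, from left to right, this step is a 1,3-shift of a silyl group from carbon to oxygen.

What is the starting molecule? It is a ketone, `C[Si:3](C)(C)[CH2:1][C:9](=[O:2])C1CC1`, with a trimethylsilyl group on the carbon next to the carbonyl group. C9 is the carbonyl carbon. It carries O2 by a double bond, a cyclopropyl ring of three carbons, and C1. C1 is a methylene carbon with two hydrogens, and it links C9 to Si3. Si3 has four carbon neighbours: three methyl groups and C1. O2 is a terminal oxygen, bonded to C9 alone.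

What else sits at the reacting atoms? The three methyl groups stay on Si3 on both sides of the arrow, and the cyclopropyl ring stays on C9. The ring is drawn intact in both molecules, and the two hydrogens stay on C1.

How do the bonds between the labelled atoms change? Si3-C1 breaks and Si3-O2 forms, so the silicon ends up on the oxygen at the far end of the chain of atoms. Between the two carbons, C1-C9 rises to a double bond. Between carbon and oxygen, C9-O2 drops to a single bond.

What is new in the product? It is a silyl enol ether, `[CH2:1]=[C:9]([O:2][Si:3](C)(C)C)C1CC1`. Its carbon-carbon double bond ends in C1, now a methylene end free of silicon, and O2 now bears both C9 and Si3.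

The geometries come from B3LYP-D3(BJ)/def2-SVP; the barriers, electronic energies in the gas phase, count from the reactant at its lowest located minimum. -0.6 kcal/mol: by so much this step's barrier moves from M06-2X/def2-TZVP, 31.2 kcal/mol, to ωB97M-V/def2-TZVP, 30.6 kcal/mol. Of its class 83 steps are computed alike: for them that move has a median of -0.6 kcal/mol, and eight of ten lie between -0.9 kcal/mol and -0.4 kcal/mol: this step lies inside that span. A next step of this class computed alike: its barrier at M06-2X/def2-TZVP plus the class's median, give or take 0.3 kcal/mol, is what to expect at ωB97M-V/def2-TZVP: it held in eight of ten or more of these steps. For this step the sum is 30.6 kcal/mol and the barrier at ωB97M-V/def2-TZVP 30.6 kcal/mol: 0.0 kcal/mol apart, within the allowance; with nothing added the two barriers lie 0.6 kcal/mol apart; this step is itself among the 83 steps counted.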